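The bonds that have to change are read off the reaction as drawn, `CC(C)C[C:9]1=[CH:2][C@@H:5](C)[S:3](=O)(=O)[CH2:4]1>>CC(C)C[C:9](/[CH:2]=[CH:5]\C)=[CH2:4].O=[S:3]=O`. C5-S3 and C4-S3 break, C5-C2 rises to a double bond, C9-C4 rises to a double bond, and C2-C9 drops to a single bond. The ring as drawn has five atoms, S3, C4, C9, C2 and C5; C5 carries a methyl group and C9 an isobutyl group. The four carbons C5, C2, C9 and C4 stay linked in one chain, and S3 leaves with its two oxygen atoms. The step drawn here, read from left to right, is a cheletropic loss of sulfur dioxide from a 3-sulfolene to a diene.

The saddle point and the minima on both sides were optimised at B3LYP-D3(BJ)/def2-SVP in the gas phase; every other level in this discussion is a single point on those same geometries. What does each of the other levels do to the barrier of this step, and how high does the barrier stand at each? What becomes of the reaction energy? Barriers are counted from the reactant at its lowest located minimum; unless something else is named they are given in electronic energy, in the gas phase, at B3LYP-D3(BJ)/def2-SVP.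

The shifts come first, one level at a time. For the first single point, in electronic energy in the gas phase, the change from B3LYP-D3(BJ)/def2-SVP to B3LYP/6-31G(d)//B3LYP-D3(BJ)/def2-SVP raises the barrier, counted from the reactant at its lowest located minimum, by 3.4 kcal/mol. Two levels then share one functional and differ in basis set. For the first of the pair, in electronic energy in the gas phase, the change from B3LYP-D3(BJ)/def2-SVP to PBE0-D3(BJ)/def2-SVP//B3LYP-D3(BJ)/def2-SVP raises the barrier, counted from the reactant at its lowest located minimum, by 8.4 kcal/mol. For the second, in electronic energy in the gas phase, the change from B3LYP-D3(BJ)/def2-SVP to PBE0-D3(BJ)/def2-TZVP//B3LYP-D3(BJ)/def2-SVP raises the barrier, counted from the reactant at its lowest located minimum, by 14.0 kcal/mol. Two remaining levels complete the set, each with a functional of its own. For the one, in electronic energy in the gas phase, the change from B3LYP-D3(BJ)/def2-SVP to ωB97M-V/def2-TZVP//B3LYP-D3(BJ)/def2-SVP raises the barrier, counted from the reactant at its lowest located minimum, by 15.4 kcal/mol. For the other, in electronic energy in the gas phase, the change from B3LYP-D3(BJ)/def2-SVP to ωB97X-D/6-311+G(d,p)//B3LYP-D3(BJ)/def2-SVP raises the barrier, counted from the reactant at its lowest located minimum, by 10.6 kcal/mol.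

The barriers themselves stand in the same order of levels, led by the geometry's own. Keeping the structures of the saddle point and of the minima on both sides as B3LYP-D3(BJ)/def2-SVP gave them, the barrier in electronic energy above the reactant at its lowest located minimum in the gas phase is 23.9 kcal/mol at B3LYP-D3(BJ)/def2-SVP, 27.2 kcal/mol at B3LYP/6-31G(d), 32.3 kcal/mol at PBE0-D3(BJ)/def2-SVP, 37.8 kcal/mol at PBE0-D3(BJ)/def2-TZVP, 39.3 kcal/mol at ωB97M-V/def2-TZVP and 34.4 kcal/mol at ωB97X-D/6-311+G(d,p).

Now the reaction energies, in the same order. The step carries a reaction energy of 15.4 kcal/mol in electronic energy between the separate, relaxed molecules of the two sides at B3LYP-D3(BJ)/def2-SVP in the gas phase. Beside it stands a reaction energy of 10.7 kcal/mol in electronic energy between the separate, relaxed molecules of the two sides at B3LYP/6-31G(d)//B3LYP-D3(BJ)/def2-SVP in the gas phase. The pair that differ in basis set give a reaction energy of 26.9 kcal/mol in electronic energy between the separate, relaxed molecules of the two sides at PBE0-D3(BJ)/def2-SVP//B3LYP-D3(BJ)/def2-SVP in the gas phase and a reaction energy of 30.5 kcal/mol in electronic energy between the separate, relaxed molecules of the two sides at PBE0-D3(BJ)/def2-TZVP//B3LYP-D3(BJ)/def2-SVP in the gas phase. The remaining two levels give a reaction energy of 23.4 kcal/mol in electronic energy between the separate, relaxed molecules of the two sides at ωB97M-V/def2-TZVP//B3LYP-D3(BJ)/def2-SVP in the gas phase and a reaction energy of 18.2 kcal/mol in electronic energy between the separate, relaxed molecules of the two sides at ωB97X-D/6-311+G(d,p)//B3LYP-D3(BJ)/def2-SVP in the gas phase.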